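Start with the groups in `C[C:1]#[CH:3].[H]/N=[CH:6]\[NH:4]C>>[H]/N=[CH:6]\[CH:3]=[C:1](/C)[NH:4]C`. C1 of `[CH:3]#[C:1]C` carries a methyl group, and C3, the other end of the triple bond, carries only a hydrogen. In `[H]/N=[CH:6]\[NH:4]C`, N4 carries a methyl group and a hydrogen, and C6 carries a hydrogen and is double-bonded to the other nitrogen, which has a hydrogen of its own. So C6 is the carbon attached to both nitrogens. Across the arrow, N4 is attached to C1 and C3 is attached to C6. Both methyl groups and the doubly bonded nitrogen stay as they are, and so does every hydrogen on the reacting atoms. So two bonds form, C6-C3 and N4-C1, and N4-C6 breaks. C1-C3 is drawn triple in `[CH:3]#[C:1]C` and double in `[H]/N=[CH:6]\[CH:3]=[C:1](/C)[NH:4]C`. The two carbons of the triple bond end up between C6 and N4, and the product is an open chain running from the doubly bonded nitrogen through C6, C3 and C1 to N4. At the transition state the reacting atoms form a ring of four atoms: C1, C3, C6 and N4.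

Two conventions before any number. What follows is electronic energy at B3LYP-D3(BJ)/def2-SVP in the gas phase wherever nothing else is named, with each barrier counted from the complex of the two partners. Also, the bond orders are of Wiberg's kind, in the IAO basis.

Now the atoms to watch along the path: N4, C1, C6 and C3. 1% into the stretch of the path in which the bonds change, the electronic energy at B3LYP-D3(BJ)/def2-SVP in the gas phase stands at 34.1 kcal/mol above the complex of the two partners; C6-C3 is 2.92 Å long (bond order 0.01), N4-C1 is 2.14 Å long (0.11), N4-C6 is 1.40 Å long (1.11).

Where does the transition state lie? The transition state comes at 43% of the stretch of the path in which the bonds change. How high is that point? The calculation finds an 85.7 kcal/mol barrier in electronic energy above the complex of the two partners at B3LYP-D3(BJ)/def2-SVP in the gas phase. Beside it stands an 88.0 kcal/mol barrier in electronic energy above the complex of the two partners at ωB97M-V/def2-TZVP//B3LYP-D3(BJ)/def2-SVP in the gas phase. How far have the bonds changed there? The three forming and breaking bonds have made 49% of their change in bond order at the transition state, on average: by that measure (under 40% early, over 60% late) it is central; where it lies on the way, in per cent of the stretch, is another measure.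

Do the bonds change together or one after the other? Along the path C6-C3 lags behind N4-C1, and along the path C6-C3 lags behind N4-C6. Along the path the bonds change in one stage. At what point of the stretch is each bond half changed? N4-C1 is half changed at 23% of the stretch of the path in which the bonds change; N4-C6 is half changed at 36% of that stretch; C6-C3 is half changed at 86% of that stretch.

Past the transition state, the atoms to look at are again C3 and C6. 51% into the stretch of the path in which the bonds change, the electronic energy at B3LYP-D3(BJ)/def2-SVP in the gas phase stands at 82.0 kcal/mol above the complex of the two partners; C6-C3 is 2.45 Å long (bond order 0.18), N4-C1 is 1.48 Å long (0.89), N4-C6 is 2.01 Å long (0.23). At 51% of that stretch the path is not yet at its end: the energy there lies 118.7 kcal/mol above the minimum at the product end of the path. For the whole step the calculation gives a -36.7 kcal/mol reaction energy in electronic energy between the minima at the two ends of the path at B3LYP-D3(BJ)/def2-SVP in the gas phase.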